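How far apart are the two methylene carbons at the top of the climb, when the new ring is about to close?

The step as drawn is `CO[C:4]([C+:5](C)[CH:7]=[CH2:6])=[CH2:8]>>CO[C:4]1=[C:5](C)[CH+:7][CH2:6][CH2:8]1`.

The step drawn here, read from left to right, is a 4 pi electrocyclic ring closure of a pentadienyl cation.

Start with what the drawing tells us. C4 carries the methoxy group, C5 carries a methyl group and the formal positive charge, and C7 carries one hydrogen. C6 and C8 are the two methylene ends of the chain. One bond forms, C6-C8, and none breaks as drawn. C6-C7 drops to a single bond, and C4-C8 drops to a single bond. The product holds a five-membered ring, with the positive charge drawn on C7 and a double bond between C4 and C5.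

That leaves some open questions. What is the gap between the two ends at the saddle point? How far has the new bond come there, and what has happened along the chain? Does either methylene end change its charge on the way?

The saddle point shows C6-C8 measuring 2.45 Å at the transition state, against C6-C8 measuring 1.54 Å at the product end of the path.

Charges are IAO charges and bond orders are Wiberg bond orders in the IAO basis, at B3LYP-D3(BJ)/def2-SVP.

The new bond stands at C6-C8 with a bond order of 0.32 at the transition state, and C6-C8 has made 24% of its change in bond order. Along the chain, the calculation has C6-C7 with a bond order of 1.49, C4-C8 with a bond order of 1.43 and C7-C5 with a bond order of 1.42.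

As for the two ends, one carries -0.13 e on C6 at the reactant end of the path and -0.14 e on C6 at the transition state. The other carries -0.24 e on C8 at the reactant end of the path and -0.26 e on C8 at the transition state.

Where on the path does this point lie? The saddle point is early, and the path runs in one stage.

How high is the climb? Barriers are counted from the minimum at the reactant end of the path; unless something else is named they are given in free energy (low modes after Grimme, 1 atm), in the gas phase, at ωB97M-V/def2-TZVP//B3LYP-D3(BJ)/def2-SVP. The calculation gives a 3.9 kcal/mol barrier in free energy (low modes after Grimme, 1 atm) above the minimum at the reactant end of the path at ωB97M-V/def2-TZVP//B3LYP-D3(BJ)/def2-SVP in the gas phase.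

What does a solvent do to that climb? Going from the gas phase to the SMD (solvation model based on density) continuum model of acetonitrile at B3LYP-D3(BJ)/def2-SVP, in electronic energy, moves the barrier, counted from the reactant at its lowest located minimum, by 1.0 kcal/mol, which counts as about the same.

Where does the step end? The ring closure comes out with a reaction energy in free energy (low modes after Grimme, 1 atm) between the minima at the two ends of the path at ωB97M-V/def2-TZVP//B3LYP-D3(BJ)/def2-SVP in the gas phase that comes to -43.1 kcal/mol.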